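In the reactant `[CH2:1]=[C:9]([CH2:2][S:8][C:7]#[N:6])C(C)=O`, an acetyl group sits on the alkene carbon C9, a terminal methylene C1 is joined to C9 by a double bond, and a methylene C2 links C9 to the thiocyanate group through sulfur S8. The reaction as drawn is `CC(=O)[C:9](=[CH2:1])[CH2:2][S:8][C:7]#[N:6]>>CC(=O)[C:9]([CH2:1][N:6]=[C:7]=[S:8])=[CH2:2]`. As drawn, from left to right, this step is a [3,3]-sigmatropic rearrangement of an allylic cyanate or thiocyanate to an isocyanate or isothiocyanate. C9 has three carbon neighbours: C1, C2 and the carbonyl carbon of the acetyl group. C1 bears two hydrogens, and C2 bears two hydrogens as well, with its remaining bond going to S8. S8 has two single bonds, to C2 and to the cyano carbon C7, and C7 is tied to N6 by a triple bond. N6 is bonded to C7 alone. In the reactant, C1, C9, C2, S8, C7 and N6 make an open chain of six atoms, with C1 and N6 as its two ends. At the saddle point these reacting atoms form a ring of six atoms. One bond forms and one breaks: N6-C1 forms and S8-C2 breaks. Four other bonds change order as drawn: C7-S8 rises to a double bond, C2-C9 rises to a double bond, N6-C7 drops to a double bond and C9-C1 drops to a single bond. In the product `[CH2:2]=[C:9]([CH2:1][N:6]=[C:7]=[S:8])C(C)=O`, C1 bears the nitrogen of a new isothiocyanate group, and C2 is now the terminal methylene of the alkene. The acetyl group stays on C9, drawn alike on both sides. Both barriers are electronic energies in the gas phase, counted from the reactant at its lowest located minimum, on geometries from B3LYP-D3(BJ)/def2-SVP. +0.8 kcal/mol: by so much this step's barrier moves from M06-2X/def2-TZVP, 26.7 kcal/mol, to ωB97M-V/def2-TZVP, 27.5 kcal/mol. Over 165 steps of the class, computed alike, that change has a median of -2.2 kcal/mol; its middle eight tenths run from -2.8 kcal/mol to -1.1 kcal/mol: this step lies over the upper end of that span. In eight of ten or more of these steps the class's median, added to the barrier at M06-2X/def2-TZVP, gave the barrier at ωB97M-V/def2-TZVP to within 1.1 kcal/mol: on a next step of the class computed alike allow for that much. For this step the sum did not come within the allowance: 24.5 kcal/mol, 3.0 kcal/mol from its barrier at ωB97M-V/def2-TZVP; with nothing added the two barriers lie 0.8 kcal/mol apart; this step is one of the 165 steps counted.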